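In `Fc1ccc([CH2:6]/[CH:4]=[CH:7]\[CH:2]=[CH2:5])cc1` the carbon C6 is a methylene group that carries the para-fluorophenyl ring on one side and the carbon chain on the other. The chain runs from C6 through C4, C7 and C2 to the terminal methylene end C5, with double bonds drawn at C4-C7 and C2-C5. The fluorine sits on the ring opposite the point of attachment and is bonded to none of the reacting atoms. In the product `Fc1ccc(/[CH:6]=[CH:4]/[CH:7]=[CH:2]\[CH3:5])cc1` the former H6 stands on C5, which has become a methyl group, and the ring is attached directly to a double bond.

Reading one drawing against the other gives the changes. H6-C6 breaks and H6-C5 forms. C6-C4 rises to a double bond, as does C7-C2. C4-C7 drops to a single bond, and so does C2-C5. One hydrogen thus passes from one end of a five-carbon unit to the other while both double bonds shift by one position.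

How high does the saddle point of this transfer lie above the reactant? And how does the answer depend on the level of theory at which the energy is evaluated, when the geometries are kept the same?

A convention is needed at this point: energies are given in electronic energy at ωB97M-V/def2-TZVP//B3LYP-D3(BJ)/def2-SVP in the gas phase, unless something else is named, and a barrier is counted from the reactant at its lowest located minimum. Under that convention the hydrogen transfer has a 35.4 kcal/mol barrier in electronic energy above the reactant at its lowest located minimum at ωB97M-V/def2-TZVP//B3LYP-D3(BJ)/def2-SVP in the gas phase.

This figure is one of four obtained for the same saddle point: on the geometries optimised at B3LYP-D3(BJ)/def2-SVP, the saddle point's and those of the minima on both sides, the barrier in electronic energy above the reactant at its lowest located minimum in the gas phase comes to 31.1 kcal/mol at B3LYP-D3(BJ)/def2-SVP, 33.0 kcal/mol at B3LYP/6-31G(d), 34.9 kcal/mol at M06-2X/def2-TZVP and 35.4 kcal/mol at ωB97M-V/def2-TZVP.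

Each value can also be stated as a shift against the level of the geometry itself. For the first of the two shifts evaluated, in electronic energy in the gas phase, the change from B3LYP-D3(BJ)/def2-SVP to B3LYP/6-31G(d)//B3LYP-D3(BJ)/def2-SVP raises the barrier, counted from the reactant at its lowest located minimum, by 1.9 kcal/mol. For the other, in electronic energy in the gas phase, the change from B3LYP-D3(BJ)/def2-SVP to M06-2X/def2-TZVP//B3LYP-D3(BJ)/def2-SVP raises the barrier, counted from the reactant at its lowest located minimum, by 3.8 kcal/mol.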